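Start with what the drawing gives you, the groups on and next to the reacting atoms: `Brc1cccc[c:4]1[N+:2]#[C-:6]>>Brc1cccc[c:4]1[C:6]#[N:2]`. As drawn, from left to right, this step is a rearrangement of an isocyanide to a nitrile.

What do you see on the left? You see a benzene ring of six carbons, and four of those carbons bear hydrogen. Of the remaining two, one bears a bromine atom and the other is C4, which carries the reacting group. Where does the bromine stand relative to C4? It stands on the ring carbon directly next to it. The other ring neighbour of C4 bears hydrogen, and C4 has no hydrogen of its own.

What is attached to C4? It is N2, and N2 is joined by a triple bond to C6, the end atom of the group. N2 bears only C4 and C6, and C6 bears only N2. Now look at the formal charges: N2 carries a positive one, C6 a negative one, and the molecule as a whole is neutral. Nothing else on the ring carries a charge.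

Which bonds change? There are two, and both are at C4: C4-C6 forms and C4-N2 breaks. Nothing is added to the molecule and nothing leaves it. The bromine stays on its ring carbon, and the ring is drawn the same on both sides.

What is new on the right? C4 now bears C6, and N2 is the end atom, bearing C6 alone. The triple bond is still drawn between these two atoms, as a cyano group, and no formal charges are drawn.

Counted from the reactant at its lowest located minimum: electronic energies, gas phase, geometries from B3LYP-D3(BJ)/def2-SVP throughout. This step's barrier reads 42.3 kcal/mol at B3LYP-D3(BJ)/def2-SVP and 37.2 kcal/mol at ωB97M-V/def2-TZVP, a move by -5.1 kcal/mol. Of its class 192 steps are computed alike: for them that move has a median of -5.0 kcal/mol, and eight of ten lie between -5.7 kcal/mol and -4.8 kcal/mol: this step lies inside that span. A next step of this class computed alike: its barrier at B3LYP-D3(BJ)/def2-SVP plus the class's median, give or take 0.7 kcal/mol, is what to expect at ωB97M-V/def2-TZVP: it held in eight of ten or more of these steps. For this step the sum is 37.3 kcal/mol and the barrier at ωB97M-V/def2-TZVP 37.2 kcal/mol: 0.1 kcal/mol apart, within the allowance.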